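`CC(=O)[N-:3]/[N+:7](C)=[N:1]/C.CO[CH:5]=[CH2:9]>>CO[C@@H:5]1[N:1](C)[N:7](C)[N:3](C(C)=O)[CH2:9]1`

`CC(=O)[N-:3]/[N+:7](C)=[N:1]/C.C[CH:5]=[CH2:9]>>CC(=O)[N:3]1[N:7](C)[N:1](C)[C@H:5](C)[CH2:9]1`

Each of the two reactions drawn here, read from left to right, is a 1,3-dipolar cycloaddition of an azimine to an alkene.

Only one thing changes between these two drawings: C5 of the alkene carries a methoxy group in the methoxy member and a methyl group in the methyl member. That group is bonded directly to C5, an atom that gains a bond in the reaction. The azimine is the same molecule in both members, a chain of three nitrogens. N1 carries a methyl group and is double-bonded to N7, which carries the second methyl group and the formal positive charge. N3, at the other end of the chain, carries the formal negative charge and an acetyl group. The alkene partner is a simple one, with C9 as its unsubstituted methylene end.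

The bond changes are the same in both members. N1-C5 forms and N3-C9 forms. As drawn, no bond breaks outright: N1-N7 drops to a single bond, and C5-C9 drops to a single bond. Each product is a saturated five-membered ring with the three nitrogens in a row, closed by the two alkene carbons. N3 keeps its acetyl group, N1 and N7 keep their methyl groups, and C5, bonded to N1, keeps its methoxy or methyl group.

The geometries come from B3LYP-D3(BJ)/def2-SVP for both levels; for either member a barrier is the height above the separated molecules; two barriers that lie 1.0 kcal/mol or less apart count as too close to call; the barriers are given in electronic energy, in the gas phase. Each member's transition state is the endo one; the exo paths are not compared here.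

At B3LYP-D3(BJ)/def2-SVP the calculation gives 9.1 kcal/mol for the methoxy member and 7.7 kcal/mol for the methyl member; between the two lies a gap of 1.4 kcal/mol, the methyl member being the lower.

For the methoxy member the barrier at ωB97M-V/def2-TZVP is 16.7 kcal/mol, for the methyl member it is 15.3 kcal/mol: the two lie 1.4 kcal/mol apart, and the methyl member has the lower barrier.

With the change of level the methoxy member's barrier moves by +7.6 kcal/mol and the methyl member's by +7.6 kcal/mol: taken as the methyl member's barrier less the methoxy member's, the gap is -1.4 kcal/mol before the change and after, the same to the tenth.

Across 133 counted pairs of 124 reactions in this class, the sizes of the moves have these medians: 7.7 kcal/mol for a barrier, 0.7 kcal/mol for a gap; for eight of ten gaps the move is 1.4 kcal/mol or less; taken over the 78 pairs whose gap is called at B3LYP-D3(BJ)/def2-SVP: the same order at ωB97M-V/def2-TZVP in 57, the other order in none, too close to call in 21; the class's count takes in this pair too.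

When a further pair of the class is taken up, the gap at B3LYP-D3(BJ)/def2-SVP carries over to ωB97M-V/def2-TZVP as it is, within 1.4 kcal/mol in eight cases of ten; a single barrier is another matter: its median move, 7.7 kcal/mol, is at least twice the gap's, 0.7 kcal/mol; none of these numbers says how accurate either level is.

This pair's own move of the gap, 0.0 kcal/mol, lies within the 1.4 kcal/mol that covers eight cases of ten; the methyl member has the lower barrier at B3LYP-D3(BJ)/def2-SVP and at ωB97M-V/def2-TZVP alike: the order holds.

How often such an estimate holds was counted on some computed cases of the class; for further cases it may hold less often.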